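In `COC[N:8]=[N+:2]=[N-:9].c1coc(C[C:4]#[CH:1])n1>>COC[n:8]1[n:2][n:9][c:4](Cc2ncco2)[cH:1]1`, a methoxymethyl group sits on N8, the substituted end of the azide, and N9 at the other end carries no group. On the alkyne, an oxazolylmethyl group sits on C4 and a hydrogen on C1. In each group a methylene stands between the reacting atom and the rest: the ether oxygen on one side, the oxazole ring on the other. In the naming used below, partner A is `COC[N:8]=[N+:2]=[N-:9]`, which bears N2, N8 and N9, and partner B is `[CH:1]#[C:4]Cc1ncco1`, which bears C1 and C4.

The step drawn here, read from left to right, is a 1,3-dipolar cycloaddition of an azide to an alkyne.

Two bonds form, N8-C1 and N9-C4, and no bond is drawn as breaking. In the drawn product the three nitrogens, C1 and C4 stand in one ring, with N2 between N8 and N9.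

The forecaster reasoned that the methylene links insulated the azide and the alkyne from their substituents. It concluded that the pair would lack activation. The forecaster expected the free-energy barrier to carry an added entropic penalty for bringing two molecules together. The forecaster thought C1 the more accessible end of the alkyne. N8 would then meet a carbon free of substituents, and N8-C1 should be shorter and further along at the transition state than N9-C4.

The saddle point on the path between these structures has a single imaginary frequency of 408i cm-1. Its optimised geometry has N8-C1 at 2.18 Å and N9-C4 at 2.20 Å at the transition state. The forecast of 2.18 Å for N8-C1 came out exactly right, which counts as a hit. The forecast of 2.32 Å for N9-C4 came out 0.12 Å too long, which counts as a hit. Toward the product end, the path reaches an N8-C1 distance of 1.36 Å at the product end of the path and an N9-C4 distance of 1.37 Å. Turning to the motion over the saddle point, N8-C1 makes up 40% of the stretching of the two forming bonds in the imaginary mode, and N9-C4 makes up 60% of the stretching of the two forming bonds in the imaginary mode.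

For the electronic description of this geometry, charges are IAO charges and bond orders are Wiberg bond orders in the IAO basis, at B3LYP-D3(BJ)/def2-SVP. How far have the forming bonds come? N8-C1 stands at 23% of its change in bond order at the transition state, and N9-C4 stands at 21% of its change in bond order. Two of the old multiple bonds appear as N2-N9 with a bond order of 2.14 and C1-C4 with a bond order of 2.54. Next, the relative progress of the two bonds. The blind forecast that N8-C1 would be further along than N9-C4 at the transition state does not hold: at the transition state, N8-C1 and N9-C4 are about equally far along. Along the path N8-C1 and N9-C4 change together, and the path has a single stage. The calculation assigns a synchronicity of 0.97 at the transition state, and this is an early transition state.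

Which partner gives electrons to the other? Of the two frontier orbital pairings, the gap from the HOMO of partner B to the LUMO of partner A at B3LYP-D3(BJ)/def2-SVP, 6.1 eV, is smaller than the gap from the HOMO of partner A to the LUMO of partner B at B3LYP-D3(BJ)/def2-SVP, 7.0 eV. The saddle point itself has a net charge of 0.00 e on partner A at the transition state and a net charge of 0.00 e on partner B at the transition state.

How high is the climb over this saddle point? As a convention for the energies, unless something else is named, barriers are counted from the separated molecules and given in free energy (low modes after Grimme, 1 M), in the gas phase, at ωB97M-V/def2-TZVP//B3LYP-D3(BJ)/def2-SVP. The calculation gives a barrier of 30.7 kcal/mol at ωB97M-V/def2-TZVP//B3LYP-D3(BJ)/def2-SVP in the gas phase, in free energy (low modes after Grimme, 1 M), above the separated molecules. The blind forecast of 37.5 kcal/mol for the barrier in free energy (low modes after Grimme, 1 M) above the separated molecules at ωB97M-V/def2-TZVP//B3LYP-D3(BJ)/def2-SVP in the gas phase came out 6.8 kcal/mol too high.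

What does it take to bend each partner into shape? The electronic distortion energy of partner B at B3LYP-D3(BJ)/def2-SVP in the gas phase, 7.7 kcal/mol, is smaller than that of partner A, 18.2 kcal/mol. The 18.2 kcal/mol of electronic energy to distort partner A, the 7.7 kcal/mol of electronic energy to distort partner B and the electronic interaction energy of -12.7 kcal/mol between them add up to the barrier of 13.2 kcal/mol in electronic energy above the separated molecules at B3LYP-D3(BJ)/def2-SVP in the gas phase.

Where does the step end? It closes with a -59.9 kcal/mol reaction energy at ωB97M-V/def2-TZVP//B3LYP-D3(BJ)/def2-SVP in the gas phase, in free energy (low modes after Grimme, 1 M), between the separate, relaxed molecules of the two sides.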